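`CCC[CH2:7][OH:4].C[C@@H](Br)[CH:6]=[O:1]>>CCC[CH:7]=[O:4].C[C@@H](Br)[CH2:6][OH:1]`

`CCC[CH2:7][OH:4].C[C@@H](Cl)[CH:6]=[O:1]>>CCC[CH:7]=[O:4].C[C@@H](Cl)[CH2:6][OH:1]`

Each of the two reactions drawn here, read from left to right, is an uncatalysed transfer of two hydrogens from an alcohol to a carbonyl group.

Common to the bromo member and the chloro member is the alcohol, butanol, a straight four-carbon chain whose end carbon C7 carries H7 and whose oxygen O4 carries H4. Each member also has a three-carbon aldehyde as its partner, with C6 as the carbonyl carbon and O1 as the carbonyl oxygen. The bond changes are the same in both members: H7-C6 and H4-O1 form, while H7-C7 and O4-H4 break. C7-O4 rises to a double bond, and C6-O1 drops to a single bond.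

One group differs: the bromo member has a bromine atom on its aldehyde, and the chloro member has a chlorine atom in that position. This halogen stands on the stereocentre, the carbon next to C6, which also bears a methyl group and a hydrogen. It therefore sits next to an atom that gains a bond, and its own bond to carbon is drawn alike on both sides.

The products are butanal, with C7 as its carbonyl carbon, and a three-carbon primary alcohol in which C6 bears the former H7 and the hydroxyl group O1-H4. The halogen and the methyl group remain on the neighbouring carbon.

Two barriers that lie 1.0 kcal/mol or less apart count as too close to call; both members' barriers are counted from the separated molecules; both kinds of energy are computed on one set of geometries, optimised at B3LYP-D3(BJ)/def2-SVP, with the harmonic frequencies from there; the level B3LYP-D3(BJ)/def2-SVP and the gas phase apply to every barrier here; zero-point-corrected means that the zero-point energy of the harmonic vibrations is added to the electronic energy.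

In electronic energy the calculation gives 18.0 kcal/mol for the bromo member and 16.4 kcal/mol for the chloro member, a gap of 1.6 kcal/mol with the chloro member as the lower.

The barriers in the zero-point-corrected energy are 15.2 kcal/mol for the bromo member and 13.8 kcal/mol for the chloro member; the chloro member's is the lower by 1.4 kcal/mol.

The change from electronic energy to the zero-point-corrected energy moves the bromo member's barrier by -2.8 kcal/mol and the chloro member's by -2.6 kcal/mol; with its sign, as the chloro member's barrier less the bromo member's, the gap reads -1.6 kcal/mol and then -1.4 kcal/mol: a move of 0.2 kcal/mol.

For the 250 pairs counted in this class, which 226 reactions make up, by size, the median move is 2.5 kcal/mol for a barrier and 0.2 kcal/mol for a gap, and eight gaps of ten move by 0.3 kcal/mol or less; of the 136 pairs whose gap is called in electronic energy, the order in the zero-point-corrected energy is the same in 118, the reverse in none and too close to call in 18; this pair is among those counted.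

Should a further pair of this class come up, the gap in electronic energy carries over to the zero-point-corrected energy as it is, within 0.3 kcal/mol in eight cases of ten; against a gap's 0.2 kcal/mol, a barrier's own median move is 2.5 kcal/mol: twice as much or more; the 0.3 kcal/mol comes from the spread of the gaps' moves and says nothing of the error of the harmonic treatment.

For this pair the gap's move is 0.2 kcal/mol: within the 0.3 kcal/mol that covers eight cases of ten; the chloro member has the lower barrier in electronic energy and in the zero-point-corrected energy alike: the order holds.

How often such an estimate holds was counted on some computed cases of the class; for further cases it may hold less often.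

The electronic barriers are better taken from ωB97M-V/def2-TZVP, which on the same geometries gives 25.7 kcal/mol for the bromo member and 24.6 kcal/mol for the chloro member.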